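`C#[C:2][C:3](=O)N[N:5]=[C:8](C)C`

The bonds to settle, by label, are C8-C2, C3-N5, C3-C2 and C8-N5, all within one molecule: `C#[C:2][C:3](=O)N[N:5]=[C:8](C)C>>C#[C:2][C:8](C)(C)[N:5]1N[C:3]1=O`.

The bonds that change in this step: a carbon-carbon bond forms, a carbon-nitrogen bond forms, a carbon-carbon bond breaks and a carbon-nitrogen double bond becomes a single bond; the members of its class, steps that start from one molecule, drawn from a public data set and recomputed here, share this pattern.

The sorting looks at the changing bonds and at which of them share an atom, at nothing beyond in the molecule; the members hold up to 10 non-hydrogen atoms.

The reactant is an acyl hydrazone of acetone. Start at the terminal alkyne: its inner carbon, C2, is bonded to the carbonyl carbon C3. C3 also carries the carbonyl oxygen and an unlabelled nitrogen that bears one hydrogen. That nitrogen is bonded to N5, and N5 is double-bonded to C8, which carries two methyl groups.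

In this step C3-C2 breaks, and the alkyne unit leaves the carbonyl carbon. C8-C2 forms, which puts that unit on C8. C3-N5 forms, and C8-N5 drops to a single bond. At the saddle point the reacting atoms C2, C3, N5 and C8 form a ring of four atoms.

What is new in the product is a three-membered ring made of C3, N5 and the unlabelled nitrogen, with C3 as its carbonyl carbon. C8 now bears four single bonds: to the two methyl groups, to the alkyne carbon C2 and to N5.

The geometries come from B3LYP-D3(BJ)/def2-SVP; the barriers, electronic energies in the gas phase, count from the minimum at the reactant end of the path.

Between M06-2X/def2-TZVP and ωB97M-V/def2-TZVP this step's barrier moves by -0.3 kcal/mol: from 84.8 kcal/mol to 84.5 kcal/mol.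

For that change the class's median is +0.7 kcal/mol over 101 steps computed alike; eight of ten lie between -1.2 kcal/mol and +2.2 kcal/mol; this step lies inside that span.

The class moves by +0.7 kcal/mol in the median, by less than its allowance; on a single step the median may help or not; what carries over to a next step computed alike is the barrier at M06-2X/def2-TZVP plus the class's median, with an allowance of 1.9 kcal/mol, as an estimate of the barrier at ωB97M-V/def2-TZVP: eight of ten or more of the counted steps lay inside.

This step's own barriers, 84.8 kcal/mol at M06-2X/def2-TZVP and 84.5 kcal/mol at ωB97M-V/def2-TZVP, differ by 0.3 kcal/mol; the class's median added gives a sum of 85.5 kcal/mol, 1.0 kcal/mol away: within the allowance; here the barrier at M06-2X/def2-TZVP taken as it is lies nearer than the sum.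

This step is itself among the 101 steps counted.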